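How does the reaction `C[C:7](C)=[S+:4][O-:9].C[C:8]#[C:6]c1cc(F)cc(F)c1>>C[C:7]1(C)[S:4][O:9][C:6](c2cc(F)cc(F)c2)=[C:8]1C` run from its reactant end to its product end, where does its transition state lie, and in what sequence do its bonds change?

Begin with the groups on the reacting atoms. C7 carries two methyl groups and a double bond to S4. S4 carries a formal positive charge and is bonded to O9, which carries a formal negative charge. C7 and O9 are thus the two ends of a chain of three atoms. In the other molecule, C6 and C8 are the two carbons of the triple bond. C8 carries a methyl group, and C6 carries a phenyl ring with fluorine on both meta positions.

The right-hand side shows what must change. Two new bonds are drawn there: C7-C8 joins the carbon with two methyl groups to the carbon with one methyl group, and O9-C6 joins the oxygen to the carbon with the fluorinated ring. C7-S4 drops to a single bond. C8-C6, a triple bond on the left, is a double bond on the right. The formal charges on S4 and O9 are gone. The ring of the drawn product holds five atoms: sulfur, oxygen and three carbons.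

As drawn, from left to right, this step is a 1,3-dipolar cycloaddition of a sulfine (a thiocarbonyl oxide) to an alkyne.

Following this step calls for two kinds of quantity: energies, and the state of each changing bond. Unless something else is named, an energy here is an electronic energy at B3LYP-D3(BJ)/def2-SVP in the gas phase, and a barrier is counted from the complex of the two partners. The bond orders are of Wiberg's kind, in the IAO basis.

Three things are open. Where on the path does the transition state lie? How high is it? Do C7-C8 and O9-C6 change together, or one after the other?

Start with the distances between the atoms that are to be joined, C7 to C8 and O9 to C6, and with the energy at that place.

At 3% of the stretch of the path in which the bonds change the electronic energy at B3LYP-D3(BJ)/def2-SVP in the gas phase is 15.7 kcal/mol above the complex of the two partners, with C7-C8 at 2.63 Å (bond order 0.07), O9-C6 at 2.55 Å (0.06).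

Next look for the highest point of the energy along the path, and at the same two bonds there. At the transition state the reacting atoms form a ring of five atoms.

The transition state comes at 36% of the stretch of the path in which the bonds change. At 36% of the stretch of the path in which the bonds change the electronic energy at B3LYP-D3(BJ)/def2-SVP in the gas phase is 24.2 kcal/mol above the complex of the two partners, with C7-C8 at 2.17 Å (bond order 0.38), O9-C6 at 2.27 Å (0.24).

Which of the two new bonds has come further at this point? C7-C8 is further along than O9-C6 at the transition state. And how is the transition state placed on the path? Judged by how far the bond changes have come, the transition state is early.

How high is it, then? The climb to this saddle point is a barrier in electronic energy above the complex of the two partners at B3LYP-D3(BJ)/def2-SVP in the gas phase that comes to 24.2 kcal/mol. Beside it stands a barrier in electronic energy above the complex of the two partners at ωB97M-V/def2-TZVP//B3LYP-D3(BJ)/def2-SVP in the gas phase that comes to 30.5 kcal/mol.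

Now the sequence over the whole stretch, taking each new bond in turn. Along the path C7-C8 changes before O9-C6. C7-C8 is half changed at 43% of the stretch of the path in which the bonds change, and O9-C6 is half changed at 61% of that stretch. Does the energy profile break into separate parts? The path runs in one stage.

Look once more at C7-C8 and O9-C6, now at the close of that stretch.

At 100% of the stretch of the path in which the bonds change the electronic energy at B3LYP-D3(BJ)/def2-SVP in the gas phase is 26.3 kcal/mol below the complex of the two partners, with C7-C8 at 1.57 Å (bond order 0.95), O9-C6 at 1.45 Å (0.97). The point at 100% of that stretch is not the path's end: its energy stands 20.2 kcal/mol above the minimum at the product end of the path. The step as a whole has a reaction energy in electronic energy between the minima at the two ends of the path at B3LYP-D3(BJ)/def2-SVP in the gas phase that comes to -46.5 kcal/mol. Oxidised sulfur needs a larger basis than def2-SVP. With the geometries unchanged, a better level, ωB97M-V/def2-TZVP, gives this step a reaction energy of -40.6 kcal/mol.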